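`C/[N:8]=[N:5]/C.N=[C:1]=[O:2]`

Two bonds have to be made: N8-C1 forms and N5-O2 forms. The partners are `C/N=N/C` and `N=C=O`, and the labelled equation is `C/[N:8]=[N:5]/C.N=[C:1]=[O:2]>>[H]/N=[c:1]1/[o:2][n:5](C)[n:8]1C`. In the drawn product C1, O2, N5 and N8 stand in one ring, C1 keeps its exocyclic imine nitrogen, and each ring nitrogen keeps its methyl group. C1-O2 drops to a single bond, and N5-N8 drops to a single bond as well. At the saddle point the reacting atoms form a ring of four atoms.

What has to be known before any height is quoted? A barrier is a number at some level, counted from some zero. The convention of this text comes here: energies are given in electronic energy at B3LYP-D3(BJ)/def2-SVP in the gas phase, unless something else is named, and a barrier is counted from the separated molecules. The saddle point and the minima on both sides were optimised at B3LYP-D3(BJ)/def2-SVP; every other level is a single point on those geometries.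

How high is the saddle point at the level that found it? For this step the calculation gives a barrier in electronic energy above the separated molecules at B3LYP-D3(BJ)/def2-SVP in the gas phase that comes to 59.2 kcal/mol.

What does the level of the same name say once its dispersion term is left away? The single points yield a barrier in electronic energy above the separated molecules at B3LYP/def2-SVP//B3LYP-D3(BJ)/def2-SVP in the gas phase that comes to 64.0 kcal/mol. Set against the starting value, going from B3LYP-D3(BJ)/def2-SVP to B3LYP/def2-SVP//B3LYP-D3(BJ)/def2-SVP, in electronic energy in the gas phase, raises the barrier, counted from the separated molecules, by 4.8 kcal/mol.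

And what of a level that differs in both functional and basis set? Here the computed result is a barrier in electronic energy above the separated molecules at ωB97M-V/def2-TZVP//B3LYP-D3(BJ)/def2-SVP in the gas phase that comes to 67.2 kcal/mol. As for the distance from the geometry's own level, going from B3LYP-D3(BJ)/def2-SVP to ωB97M-V/def2-TZVP//B3LYP-D3(BJ)/def2-SVP, in electronic energy in the gas phase, raises the barrier, counted from the separated molecules, by 8.0 kcal/mol.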